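A: The forecaster could see the structures and the bonds that change, but it could see no number of the calculation. The step as drawn is `N#C[C@H:2]1[C:5](=O)[CH:3]=[C:7]1C(F)F>>N#C/[CH:2]=[C:7](/C(F)F)[CH:3]=[C:5]=O`.

B: Walk me through the drawing. Which atoms make up the ring?

A: C2, C5, C3 and C7 form a four-membered ring. C2 carries the cyano group and a hydrogen, C5 carries the carbonyl oxygen, C3 carries a hydrogen, and C7 carries the difluoromethyl group. C3 and C7 share the ring double bond.

B: And what has to change to reach the right-hand side?

A: C5-C2 breaks, and the ring opens. C7-C2 rises to a double bond. C5-C3 rises to a double bond as well, and C5 keeps its double bond to oxygen. C3-C7 drops to a single bond.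

A: As drawn, from left to right, this step is an electrocyclic ring opening of a cyclobutenone to a vinylketene.

B: What did the forecaster build on that?

A: The forecaster reasoned that a real carbon-carbon bond had to stretch and break. It argued that the cyano group should stabilise the radical or anionic character growing at C2. It thought that this should lower the barrier. The forecaster judged that the oxygen on C5 would accept electron density as the ketene forms. The difluoromethyl group on C7 was thought to be mainly a spectator. The forecaster guessed one figure for the barrier from these arguments.

B: And the transition state?

A: The forecaster pictured the breaking bond stretched and the new pi system only partly formed. It concluded that the saddle point should lie roughly midway along the path. It guessed one figure for the C5-C2 distance there as well.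

B: Then to the calculation. What does the climb come to?

A: The level is ωB97M-V/def2-TZVP//B3LYP-D3(BJ)/def2-SVP in the gas phase and the energies are given in electronic energy, unless something else is named; a barrier is counted from the reactant at its lowest located minimum. The calculation gives a barrier in electronic energy above the reactant at its lowest located minimum at ωB97M-V/def2-TZVP//B3LYP-D3(BJ)/def2-SVP in the gas phase that comes to 24.5 kcal/mol. The blind forecast of 26.0 kcal/mol for the barrier in electronic energy above the reactant at its lowest located minimum at ωB97M-V/def2-TZVP//B3LYP-D3(BJ)/def2-SVP in the gas phase was 1.5 kcal/mol too high, which counts as a hit.

B: And the energy of the right-hand side?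

A: The step comes with a -10.3 kcal/mol reaction energy in electronic energy between the separate, relaxed molecules of the two sides at ωB97M-V/def2-TZVP//B3LYP-D3(BJ)/def2-SVP in the gas phase.

B: Now the distance across the breaking bond.

A: The computed path runs from C5-C2 at 1.60 Å at the reactant end of the path to C5-C2 at 2.16 Å at the transition state. The forecast of 2.12 Å for C5-C2 was 0.04 Å too short, which counts as a hit. Bond orders come next, and the bond orders are of Wiberg's kind, in the IAO basis and the charges are IAO charges, at B3LYP-D3(BJ)/def2-SVP.

B: What does the saddle point carry across the changing bonds?

A: It carries a C5-C2 bond order of 0.38 at the transition state, a C5-C3 bond order of 1.26 and a C7-C2 bond order of 1.20. Beside them stands a C3-C7 bond order of 1.52. C5-C2 stands at 60% of its change in bond order. The path runs in one stage. The blind forecast that the transition state would be central holds: the saddle point is central.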